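`C/[N:4]=[C:5](\c1ccc(Br)cc1)[O:2][C:7](C)=O`

Two bonds are in question, N4-C7 and O2-C7, and the step that holds them is drawn as `C/[N:4]=[C:5](\c1ccc(Br)cc1)[O:2][C:7](C)=O>>C[N:4]([C:5](c1ccc(Br)cc1)=[O:2])[C:7](C)=O`.

The step drawn here, read from left to right, is a Mumm rearrangement.

What stands on the left? An isoimide. C5 carries a para-bromophenyl ring, a double bond to N4 and a single bond to O2. N4 carries a methyl group. O2 links C5 to C7, the carbonyl carbon of an acetyl group.

What stands on the right? An imide. N4 is bonded to three carbons: its methyl carbon, C5 and C7. C5 carries the para-bromophenyl ring and a double bond to O2, and C7 is the carbonyl carbon of the acetyl group.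

Which bonds are new on the product side, and which are gone? N4-C7 forms, and O2-C7 breaks. C7 passes from O2 to N4. At C5, the drawing gives two further changes: C5-O2 rises to a double bond, and C5-N4 drops to a single bond.

Does any atom enter or leave? Left and right are isomers, with the same atoms on both sides.

One set of geometries, optimised at B3LYP-D3(BJ)/def2-SVP, serves both levels; reaction energies are differences between the reactant and the product, each at its lowest located minimum; the comparison is of electronic energies in the gas phase.

This step's reaction energy reads -17.7 kcal/mol at B3LYP/def2-SVP and -18.8 kcal/mol at B3LYP-D3(BJ)/def2-SVP: a shift of -1.1 kcal/mol.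

For this class (147 counted steps), shifts run from -3.3 kcal/mol to -1.1 kcal/mol in eight cases of ten, with a median of -2.5 kcal/mol; this step is among those counted and lies at the upper end of that span.

For a further step in this class, take 2.5 kcal/mol off the value at B3LYP/def2-SVP, and the result estimates its reaction energy at B3LYP-D3(BJ)/def2-SVP, give or take 1.4 kcal/mol (how far the span above reaches from its median); what the margin covers is the shift's spread among the counted steps, not the error of either level.

Worked on this step, -17.7 kcal/mol less 2.5 kcal/mol makes -20.2 kcal/mol; at B3LYP-D3(BJ)/def2-SVP the calculation gives -18.8 kcal/mol, a gap of 1.4 kcal/mol, inside the margin.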